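The ring in which the bonds change can be traced in the labelled reaction `C[C:5](C)=[N+:8]=[N-:1].C[C:3](C1OCCO1)=[CH2:6]>>C[C:5]1(C)[N:8]=[N:1][CH2:6][C@@:3]1(C)C1OCCO1`: at the saddle point the reacting atoms C5, N8, N1, C6 and C3 form a ring of five atoms. As drawn, from left to right, this step is a 1,3-dipolar cycloaddition of a diazo compound to an alkene.

Which bonds have to change? On the left stands a chain of three atoms: C5, which carries two methyl groups, is joined to N8, and N8 to the terminal N1. N8 bears a formal plus charge and N1 a formal minus charge. The alkene has its double bond between C3 and the methylene end C6; C3 also carries a methyl group and a ring with two oxygen atoms. Reading across the arrow, C5-C3 forms and N1-C6 forms, so two new bonds join the two molecules. C5-N8 drops to a single bond, and C3-C6 drops to a single bond. The formal charges are gone on the right, and C3 now has four carbon neighbours.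

Where do the energies of this step come from? The saddle point and the minima on both sides were optimised at B3LYP-D3(BJ)/def2-SVP. The levels M06-2X/6-311+G(d,p) and M06-2X/def2-TZVP are single points on those geometries; their names share a functional and differ in basis set. So two questions are open: what does going to each of these levels do to the barrier, and how high does the barrier stand at each? Here the level is B3LYP-D3(BJ)/def2-SVP in the gas phase, energies are told in electronic energy and a barrier is measured from the separated molecules, save where something else is named.

What does the step to the first of the two basis sets do? In electronic energy in the gas phase, the change from B3LYP-D3(BJ)/def2-SVP to M06-2X/6-311+G(d,p)//B3LYP-D3(BJ)/def2-SVP raises the barrier, counted from the separated molecules, by 2.4 kcal/mol.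

And the step to the second? In electronic energy in the gas phase, the change from B3LYP-D3(BJ)/def2-SVP to M06-2X/def2-TZVP//B3LYP-D3(BJ)/def2-SVP raises the barrier, counted from the separated molecules, by 5.4 kcal/mol.

With both shifts told, how high is the barrier itself at each level? With the saddle point and the minima on both sides kept as optimised at B3LYP-D3(BJ)/def2-SVP, the barrier in electronic energy above the separated molecules in the gas phase comes to 9.6 kcal/mol at B3LYP-D3(BJ)/def2-SVP, 12.0 kcal/mol at M06-2X/6-311+G(d,p) and 15.0 kcal/mol at M06-2X/def2-TZVP.

What remains open is the energy between the two sides of the arrow. The calculation assigns the step a -34.9 kcal/mol reaction energy in electronic energy between the separate, relaxed molecules of the two sides at B3LYP-D3(BJ)/def2-SVP in the gas phase. The next single point assigns it a -42.2 kcal/mol reaction energy in electronic energy between the separate, relaxed molecules of the two sides at M06-2X/6-311+G(d,p)//B3LYP-D3(BJ)/def2-SVP in the gas phase. The remaining one assigns it a -38.3 kcal/mol reaction energy in electronic energy between the separate, relaxed molecules of the two sides at M06-2X/def2-TZVP//B3LYP-D3(BJ)/def2-SVP in the gas phase.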